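I read the drawings before anything else. The hydrogen member is `C[C:3](C)([OH:4])[CH2:6][CH:8]=O`. The amino member is `C[C:3](C)([OH:4])[CH2:6][C:8](N)=O`. In each, C3 carries two methyl groups and the hydroxyl oxygen O4. C6 is a methylene group between C3 and C8. C8 is the carbonyl carbon. The one group that varies sits directly on C8, an atom that gains one bond and gives up another.

Now the bookkeeping. C8-O4 forms. C6-C8 breaks. C3-O4 breaks. C3-C6 rises to a double bond. The four reacting atoms close a ring of four at the saddle point. The products are `C=C(C)C` in both cases, plus `O=CO` or `NC(=O)O`.

What would one expect from this alone? The forecaster reasoned that everything hinges on how readily C8 accepts the incoming O4. It thought the aldehyde carbon would take the oxygen well. It reasoned that the nitrogen lone pair spreads into the carbonyl group, that this stabilises the amide reactant, and that this stabilisation would be given up at the saddle point. The forecaster judged that the same donation in the product would arrive too late to help. The alkene half should be identical in both. It concluded that the hydrogen member would have the lower barrier, and it expected a moderate gap.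

I need energies now, and I fix the convention: barriers are counted from the reactant as the data set optimised it on its own; unless something else is named they are given in electronic energy, in the gas phase, at B3LYP-D3/TZVP. The energies are the RGD1 data set's own, at B3LYP-D3/TZVP; the set assigned each saddle point to its reaction with a trained classifier and reports no path followed from any of them at a DFT level; bond orders and charges are ours, at B3LYP-D3(BJ)/def2-SVP on the data set's geometries.

On the two barriers: the blind forecast that the hydrogen member would have the lower barrier holds: the barrier in electronic energy at B3LYP-D3/TZVP in the gas phase (above the reactant as the data set optimised it on its own) for the hydrogen member, 51.1 kcal/mol, is lower than that for the amino member, 67.4 kcal/mol. The calculation gives the difference directly: the barrier in electronic energy at B3LYP-D3/TZVP in the gas phase (above the reactant as the data set optimised it on its own) of the amino member lies 16.3 kcal/mol above that of the hydrogen member. On the size of that gap: the blind forecast of 5.0 kcal/mol for the gap by which the hydrogen member would lie below the other, both barriers taken in electronic energy at B3LYP-D3/TZVP in the gas phase (above the reactant as the data set optimised it on its own), came out 11.3 kcal/mol too small.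

Next I look at each saddle point. A word on the measures I use: bond orders are Wiberg bond orders in the IAO basis and charges are IAO charges, at B3LYP-D3(BJ)/def2-SVP on the data set's geometries. The group stands on C8. I ask about its two bonds in the hydrogen member. At the transition state of the hydrogen member, C8-O4 is further along than C6-C8. I add the bond at C3: at the transition state of the hydrogen member, C6-C8 is less advanced than C3-O4. I put the same questions to the amino member. C8-O4 is further along than C6-C8 at the transition state of the amino member, and at the transition state of the amino member, C3-O4 is further along than C6-C8. On position, the calculation finds that the transition state is central in both members. Side by side, the two members are about the same in the share of its change in bond order that C8-O4 has made, the share of its change in bond order that C6-C8 has made, the share of its change in bond order that C3-O4 has made, the charge on C6 and the charge on C3, all at the transition state.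

What differs, then? I check the charges on the two atoms of the new bond. For the carbon, the charge on C8 at the transition state of the amino member, 0.53 e, is more positive than that at the transition state of the hydrogen member, 0.33 e. For the oxygen, the charge on O4 at the transition state of the amino member, -0.62 e, is more negative than that at the transition state of the hydrogen member, -0.59 e.

One item remains, the energy of the product side. The calculation finds that the reaction energy in electronic energy at B3LYP-D3/TZVP in the gas phase (between the molecules of the two sides, each as the data set optimised it on its own) for the hydrogen member, 7.5 kcal/mol, is lower than that for the amino member, 19.3 kcal/mol.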